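`[CH:4]#[N+:9][O-:7].O=C1CCC[C:2](Cl)=[CH:6]1`

You asked: what does putting a methoxy group on C2 of this cycloaddition, in place of a chloro group, do to the barrier?

Start with what the drawings show. The dipole `[CH:4]#[N+:9][O-:7]` adds across the C2-C6 double bond of a ring ketone. The chloro partner is `O=C1[CH:6]=[C:2](Cl)CCC1` and the methoxy partner is `CO[C:2]1=[CH:6]C(=O)CCC1`. In both partners C6 carries a hydrogen and stands next to the carbonyl carbon, while C2 carries the group that varies. The change therefore sits directly on an atom that gains a bond. Two bonds form, C4-C2 and O7-C6, and the reacting atoms C4, N9, O7, C6 and C2 close a ring of five atoms.

The forecaster mistook the carbon end of the dipole for the nucleophilic end, which in a nitrile oxide is the oxygen, and so reasoned that the carbon end would add fastest to an electron-poor double bond with a strongly electrophilic C2. The forecaster thought that a chloro group would withdraw density and leave C2 electrophilic. It reasoned that a methoxy group would donate strongly into the enone and shield C2 from the dipole carbon. It expected that conjugation to be lost as C2 becomes tetrahedral. The forecaster concluded that the chloro member should have the lower barrier. It also guessed a size for the gap.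

Unless something else is named, an energy here is an electronic energy at ωB97M-V/def2-TZVP on geometries from B3LYP-D3(BJ)/def2-SVP in the gas phase, and a barrier is counted from the separated molecules. The blind forecast that the chloro member would have the lower barrier holds: the barrier in electronic energy above the separated molecules at ωB97M-V/def2-TZVP//B3LYP-D3(BJ)/def2-SVP in the gas phase for the methoxy member, 23.8 kcal/mol, is higher than that for the chloro member, 19.2 kcal/mol. As for the size, the blind forecast of 3.5 kcal/mol for the gap by which the chloro member would lie below the other, both barriers taken in electronic energy above the separated molecules at ωB97M-V/def2-TZVP//B3LYP-D3(BJ)/def2-SVP in the gas phase, came out 1.1 kcal/mol too small, which counts as a hit. Side by side, the barrier in electronic energy above the separated molecules at ωB97M-V/def2-TZVP//B3LYP-D3(BJ)/def2-SVP in the gas phase of the chloro member lies 4.6 kcal/mol below that of the methoxy member. Beside this stands the pair from the level of the geometries: the barrier in electronic energy above the separated molecules at B3LYP-D3(BJ)/def2-SVP in the gas phase for the chloro member, 14.1 kcal/mol, is lower than that for the methoxy member, 18.7 kcal/mol.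

Now look inside each transition state. Charges are IAO charges and bond orders are Wiberg bond orders in the IAO basis, at B3LYP-D3(BJ)/def2-SVP. Start with C4-C2, the bond that reaches the carbon carrying the group. C4-C2 at the transition state of the methoxy member, 2.04 Å, is shorter than that bond at the transition state of the chloro member, 2.10 Å. Then comes the other end of the dipole, O7-C6. The optimised structures have 2.04 Å for C4-C2 and 2.34 Å for O7-C6 at the transition state of the methoxy member, beside 2.10 Å for C4-C2 and 2.37 Å for O7-C6 at the transition state of the chloro member. The two members are about the same in the O7-C6 distance, the charge on C4 and the charge on O7, all at the transition state.

Now take the methoxy member on its own: C4-C2 is further along than O7-C6 at the transition state of the methoxy member. Over the pair, the transition state is early in both members. At the end of the step, the reaction energy in electronic energy between the separate, relaxed molecules of the two sides at ωB97M-V/def2-TZVP//B3LYP-D3(BJ)/def2-SVP in the gas phase for the methoxy member, -32.6 kcal/mol, is higher than that for the chloro member, -39.8 kcal/mol.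

Back at the transition state, the charges on the two carbons of the old double bond remain. For C2, the charge on C2 at the transition state of the chloro member, 0.01 e, is more negative than that at the transition state of the methoxy member, 0.21 e. For C6, the charge on C6 at the transition state of the methoxy member, -0.22 e, is more negative than that at the transition state of the chloro member, -0.18 e.

Does the charge on C6 go along with the barrier here?

In this pair the lower barrier in electronic energy above the separated molecules at ωB97M-V/def2-TZVP//B3LYP-D3(BJ)/def2-SVP in the gas phase goes with the less negative charge on C6 at the transition state.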